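`CC[C:8](CC#N)([CH2:4]C)[Se@@:2](C)=[O:5]`

Start with the bonds H4-O5, H4-C4 and C8-Se2: which have to be made, and which broken? You read that off the reaction as drawn: `CC[C:8](CC#N)([CH2:4]C)[Se@@:2](C)=[O:5]>>CC/[C:8](CC#N)=[CH:4]/C.C[Se:2][OH:5]`. As drawn, from left to right, this step is a selenoxide syn elimination.

What does the reactant hold? Se2 carries O5 by a double bond, a methyl group and C8. Around C8 you count Se2, C4, an ethyl group and a cyanomethyl group. C4 carries a methyl group and two hydrogens, and H4 is one of those two. Where does H4 go? It passes from C4 to O5: H4-C4 breaks and H4-O5 forms. C8-Se2 breaks in the same step, and C4-C8 rises to a double bond. What comes out? You get two molecules. One is an alkene: C8 bears the ethyl and cyanomethyl groups, C4 bears the methyl group and one hydrogen, and the ethyl and methyl groups are drawn trans across C4-C8. In the other, Se2 bears a methyl group and is singly bonded to O5, which carries the former H4.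

Nothing was optimised in a solvent model: the gas-phase geometries are kept, and the energy in such a model is computed on them as they are; all barriers rest on electronic energies from B3LYP-D3(BJ)/def2-SVP; every barrier is taken from the reactant at its lowest located minimum. For this step a barrier of 20.6 kcal/mol in a conductor-like polarizable continuum model of acetonitrile stands beside one of 20.4 kcal/mol in the SMD (solvation model based on density) continuum model of acetonitrile, and the shift is -0.2 kcal/mol. Across the 148 steps counted in this class, the median shift of the barrier is -0.4 kcal/mol; eight of ten lie between -0.7 kcal/mol and -0.1 kcal/mol; this step is not one of the counted; it lies within that span. When a further step of the class is taken up, take 0.4 kcal/mol off the value in the conductor-like model of acetonitrile, and the result estimates that step's barrier in the SMD model of acetonitrile, the margin being 0.3 kcal/mol (so far does the span reach from its median); what the margin covers is the shift's spread among the counted steps, not a model's error; more than half of the median shift is margin here (0.3 kcal/mol of 0.4 kcal/mol): the direction carries to a further step, the size much less so. On the present step 20.6 kcal/mol less 0.4 kcal/mol comes out at 20.2 kcal/mol; the barrier computed in the SMD model of acetonitrile is 20.4 kcal/mol, so that 0.2 kcal/mol lies between the two, inside the margin; the barrier in the conductor-like model of acetonitrile, left as it is, lies just as far from the value computed in the SMD model of acetonitrile, 0.2 kcal/mol. On the same geometries the more reliable ωB97M-V/def2-TZVP puts this step's gas-phase barrier 8.4 kcal/mol higher than B3LYP-D3(BJ)/def2-SVP does.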